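`C[CH2:4][OH:6].Fc1ccc([C:8](C2CC2)=[O:1])cc1>>C[CH:4]=[O:6].Fc1ccc([C@@H:8](C2CC2)[OH:1])cc1`

`C[CH2:4][OH:6].Clc1ccccc1[C:8](C1CC1)=[O:1]>>C[CH:4]=[O:6].Clc1ccccc1[C@@H:8](C1CC1)[OH:1]`

The two reactions drawn here belong to one class: read from left to right, each is an uncatalysed transfer of two hydrogens from an alcohol to a carbonyl group.

Same in both the 4-fluorophenyl member and the 2-chlorophenyl member: one partner is ethanol, the other an aryl cyclopropyl ketone. In ethanol, C4 is the carbon bearing O6, H4 is one of the hydrogens on C4, and H6 is the hydrogen on O6. In the ketone, the carbonyl carbon C8 carries O1, a cyclopropyl ring and a halogenated phenyl ring.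

The bond changes are the same for both members. H4-C4 breaks and H4-C8 forms, taking H4 from carbon to carbon. O6-H6 breaks and H6-O1 forms, taking H6 from oxygen to oxygen. C4-O6 rises to a double bond, and C8-O1 drops to a single bond.

The one changed group is the aryl ring on C8. In the 4-fluorophenyl member, fluorine sits para to the ring carbon attached to C8, and its ring carbon is four bonds from C8. In the 2-chlorophenyl member, chlorine sits ortho to that attachment point, and its ring carbon is two bonds from C8. The ring therefore stands directly on a reacting atom, while the halogen stands on no atom that forms or breaks a bond.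

Both members give acetaldehyde, made up of C4, O6 and the methyl group. The second product in each is a secondary alcohol: C8 now bears the former H4, the hydroxyl oxygen O1 with the former H6, the cyclopropyl ring and the member's halogenated phenyl ring.

Both levels use one set of geometries, optimised at B3LYP-D3(BJ)/def2-SVP; electronic energy and the gas phase apply to every barrier here; either member's barrier starts from the separated molecules; a gap is called only where it is larger than 1.0 kcal/mol.

The barriers at B3LYP-D3(BJ)/def2-SVP are 22.4 kcal/mol for the 4-fluorophenyl member and 17.8 kcal/mol for the 2-chlorophenyl member, a gap of 4.6 kcal/mol with the 2-chlorophenyl member as the lower.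

At ωB97M-V/def2-TZVP, the 4-fluorophenyl member has a barrier of 30.8 kcal/mol and the 2-chlorophenyl member one of 27.3 kcal/mol, a gap of 3.5 kcal/mol with the 2-chlorophenyl member as the lower.

Between B3LYP-D3(BJ)/def2-SVP and ωB97M-V/def2-TZVP the two barriers move by +8.4 kcal/mol (the 4-fluorophenyl member) and +9.5 kcal/mol (the 2-chlorophenyl member); the 2-chlorophenyl member's barrier less the 4-fluorophenyl member's makes a gap of -4.6 kcal/mol before the change and of -3.5 kcal/mol after, a move of 1.1 kcal/mol.

With 271 pairs of 267 reactions of this class counted, barriers move by 9.2 kcal/mol in the median, gaps by 0.4 kcal/mol, each taken without its sign; in eight of ten pairs the gap moves by 0.9 kcal/mol at most; taken over the 163 pairs whose gap is called at B3LYP-D3(BJ)/def2-SVP: the same order at ωB97M-V/def2-TZVP in 126, the other order in none, too close to call in 37; this pair is one of those counted.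

Should a further pair of this class come up, the gap at ωB97M-V/def2-TZVP is usually found within 0.9 kcal/mol of the gap at B3LYP-D3(BJ)/def2-SVP; against a gap's 0.4 kcal/mol, a barrier's own median move is 9.2 kcal/mol: twice as much or more; none of these numbers says how accurate either level is.

For this pair the gap's move is 1.1 kcal/mol: beyond the 0.9 kcal/mol that covers eight cases of ten; and the order stands: the lower barrier is the 2-chlorophenyl member's at B3LYP-D3(BJ)/def2-SVP and at ωB97M-V/def2-TZVP.

How often such an estimate holds was counted on some computed cases of the class; for further cases it may hold less often.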